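Look at the two molecules with me before any energy is mentioned. The diene `C1CC12[CH:3]=[CH:4][CH:2]=[CH:5]2` is a five-membered carbon ring, and the ring carbon between C3 and C5 is also a corner of a cyclopropane, a spiro junction. C3 and C5 are the ends of the diene; C4 and C2 lie between them. The alkene `CS(=O)(=O)/[CH:7]=[CH:6]/C` carries a methylsulfonyl group on C7 and a methyl group on C6, placed trans across the double bond.

Which bonds have to change to reach `CS(=O)(=O)[C@@H:7]1[C@@H:5]2C3(CC3)[C@@H:3]([CH:4]=[CH:2]2)[C@H:6]1C`? Two new bonds: C3-C6 forms and C5-C7 forms. C3-C4 drops to a single bond, C2-C5 drops to a single bond, and C6-C7 drops to a single bond. C4-C2 rises to a double bond. At the saddle point the reacting atoms form a ring of six atoms, and the approach found is the exo one. The product is a bicyclic skeleton whose bridging carbon still holds the cyclopropane.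

Now you need a convention before you hear a number. Here it is: energies are given in electronic energy at B3LYP-D3(BJ)/def2-SVP in the gas phase, unless something else is named, and a barrier is counted from the separated molecules. All structures, the saddle point and the minima on both sides, were optimised at B3LYP-D3(BJ)/def2-SVP; each other level is a single point on those structures.

How high is the barrier, and how does the figure depend on the level named beside it? For this saddle point, keeping the structures of the saddle point and of the minima on both sides as B3LYP-D3(BJ)/def2-SVP gave them, the barrier in electronic energy above the separated molecules in the gas phase is 7.8 kcal/mol at B3LYP-D3(BJ)/def2-SVP, 16.8 kcal/mol at ωB97M-V/def2-TZVP and 20.1 kcal/mol at ωB97X-D/def2-TZVP.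

What about the reaction energy? The geometry's own level gives a -29.7 kcal/mol reaction energy in electronic energy between the separate, relaxed molecules of the two sides at B3LYP-D3(BJ)/def2-SVP in the gas phase. Next you have a -28.0 kcal/mol reaction energy in electronic energy between the separate, relaxed molecules of the two sides at ωB97M-V/def2-TZVP//B3LYP-D3(BJ)/def2-SVP in the gas phase. The third entry is a -25.4 kcal/mol reaction energy in electronic energy between the separate, relaxed molecules of the two sides at ωB97X-D/def2-TZVP//B3LYP-D3(BJ)/def2-SVP in the gas phase.

Which way, and by how much, does each single-point level shift the barrier? Take them in the same order: set against B3LYP-D3(BJ)/def2-SVP, ωB97M-V/def2-TZVP//B3LYP-D3(BJ)/def2-SVP raises the barrier, counted from the separated molecules, by 9.0 kcal/mol, both in electronic energy in the gas phase. Then the other: set against B3LYP-D3(BJ)/def2-SVP, ωB97X-D/def2-TZVP//B3LYP-D3(BJ)/def2-SVP raises the barrier, counted from the separated molecules, by 12.3 kcal/mol, both in electronic energy in the gas phase.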